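`C[CH:10](C)[CH2:5][O:9][NH2:2]>>[H]/[N:2]=[O+:9]/[CH2-:5].C[CH2:10]C` is the first reaction, and `Cc1cc[nH:1][cH:4]1>>CC1=[C-:4][NH2+:1]C=C1` is the second. Do two barriers keep their order and their distance from each other all the way from electronic energy to free energy?

Before any energy is asked for, what stands in the drawings has to be known. Start with the first reaction. Its reactant `C[CH:10](C)[CH2:5][O:9][NH2:2]` is an open chain. The carbon C10 carries two methyl groups and one hydrogen, and it is joined to the methylene carbon C5. C5 is joined to the oxygen O9, and O9 to the nitrogen N2, which bears two hydrogens, one of them H2. The molecule is thus an isobutyl group and an amino group held by one oxygen. Which bonds must change? C10-C5 breaks, and the chain is cut between the branched carbon and the methylene carbon. N2-H2 breaks and C10-H2 forms: the hydrogen that leaves the nitrogen ends on the branched carbon. What is there at the end that was not there at the start? Two molecules. One is `C[CH2:10]C`, propane, in which C10 is the middle carbon and H2 sits on it. The other is `[H]/[N:2]=[O+:9]/[CH2-:5]`, a chain of three heavy atoms. In it N2 keeps one hydrogen and is drawn with a double bond to O9, O9 bears a formal positive charge, and C5 bears a formal negative charge.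

Now the second reaction. Its reactant `Cc1cc[nH:1][cH:4]1` is a ring of five atoms, four carbons and one nitrogen, with a methyl group on one of the carbons. N1 is the ring nitrogen and bears one hydrogen at the start. C4 is the ring carbon between N1 and the carbon that bears the methyl group, and H4 is its hydrogen. Which bonds must change here? C4-H4 breaks and N1-H4 forms: the hydrogen steps over to the neighbouring ring atom. At the saddle point the reacting atoms N1, C4 and H4 form a ring of three atoms. The product `CC1=[C-:4][NH2+:1]C=C1` is still one molecule, and the ring of five is still closed. In it N1 bears two hydrogens and a formal positive charge, while C4 has given up its hydrogen and bears a formal negative charge.

Where are the two alike, read off the drawings alone? In each, one hydrogen changes its partner, and the two partners are a nitrogen and a carbon. In each, the product side is drawn with one positive and one negative formal charge on atoms joined to each other, where the reactant side is drawn uncharged. Where do they part? One reactant is a chain with an oxygen in it, the other a ring with nitrogen alone beside carbon. In the chain the hydrogen goes from nitrogen to carbon, in the ring from carbon to nitrogen. In the chain a carbon-carbon bond is given up too, whereas the ring keeps every bond between its heavy atoms. What does a plain count of molecules add to this? In the calculation, the first reaction's one reactant molecule ends as two molecules, the second reaction's stays one; in both a hydrogen is among the atoms whose bonds form or break.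

From where is a barrier counted, and with which method? Each barrier is counted from the minimum at the reactant end of the path; all stand at ωB97M-V/def2-TZVP on geometries from B3LYP-D3(BJ)/def2-SVP in the gas phase. And from where come the terms beyond the electronic energy? The frequencies at B3LYP-D3(BJ)/def2-SVP give the zero-point and thermal terms; the temperature is 298.15 K. From electronic energy to free energy, the first reaction's barrier in kcal/mol reads 89.7, 84.5 (zero-point energy added), 84.4 (enthalpy), 84.4 (free energy, harmonic, 1 atm), 84.5 (free energy, low modes after Grimme, 1 M). For the second reaction, in kcal/mol: 88.2 in electronic energy, 84.5 with zero-point energy, 84.5 as an enthalpy, 84.6 as a free energy (harmonic, 1 atm), 84.5 as a free energy (low modes after Grimme, 1 M).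

What does zero-point energy do to each of the two? According to the computed frequencies, zero-point energy shifts the first reaction's barrier by -5.2 kcal/mol and the second reaction's by -3.7 kcal/mol; 1.5 kcal/mol lies between the two steps, and the lower one is the first reaction's. What comes next, between enthalpy and free energy? From enthalpy to free energy (harmonic, 1 atm) the first reaction's barrier shifts by 0.0 kcal/mol and the second's by +0.1 kcal/mol: the two steps are about the same. Are these zero-point steps out of the ordinary for reactions of their kinds? For comparison, among the 1,588 computed reactions in which one molecule ends as more the zero-point step has a median of -4.2 kcal/mol and its first and last tenth at -6.1 kcal/mol and -2.3 kcal/mol: the first reaction's, -5.2 kcal/mol, lies between these two tenths. Likewise, the second reaction's zero-point step, -3.7 kcal/mol, lies between the first and the last tenth of the 5,363 computed reactions in which one molecule stays one: median -2.2 kcal/mol, first and last tenth -3.9 kcal/mol and -0.9 kcal/mol. Does the change of standard state have to be reckoned with? From 1 atm to 1 M neither free-energy barrier moves: in each reaction one species becomes one saddle point. Now the opening question can be taken up again. On the computed barriers, in electronic energy the first reaction's barrier is the higher by 1.5 kcal/mol; in free energy (low modes after Grimme, 1 M) the two are equal: the gap has closed. How common is this direction of the zero-point steps among pairs of this kind? As in 73 of 100 pairs of this kind, the reaction whose molecule ends as more has the lower zero-point step.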